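For the step `C[C@H]1[C@H](C=O)[C@@H:5]2[C:9](=O)[O:1][C@H:3]1[CH:2]=[CH:8]2>>O=[C:9]=[O:1].C[C@H]1[C@H](C=O)[CH:5]=[CH:8][CH:2]=[CH:3]1`, how high is the barrier, how long are the two breaking bonds at the transition state, and where on the path does the saddle point stand?

The forecaster could see the structures, the bonds that change, the level, the medium and the question, and it could see no number of the calculation. As drawn, from left to right, this step is a retro-Diels-Alder loss of carbon dioxide from the bicyclic adduct of a 2-pyrone and an alkene.

The drawing gives the following. The reactant holds a six-membered carbon ring spanned by a two-atom ester bridge. The bridge consists of the carbonyl carbon C9 and the ring oxygen O1. C9 is bonded to C5, and O1 is bonded to C3. The route around the ring from C3 to C5 runs through C2 and C8, which carry the double bond of the reactant. The other route runs through the carbon with the methyl group, bonded to C3, and the carbon with the aldehyde group, bonded to C5. Two bonds break, C5-C9 and C3-O1, and the bridge leaves as carbon dioxide. O1-C9 rises to a double bond. C5-C8 and C2-C3 rise to double bonds, and C8-C2 drops to a single bond. C5, C8, C2 and C3 thus form a conjugated diene, and the carbons with the methyl and aldehyde groups stay saturated.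

From these structures the forecaster pictured six electrons moving in a single cyclic array. The forecaster expected both breaking bonds to be stretched beyond their normal lengths at the saddle point. It expected the carbon-oxygen bond to be shorter there than the carbon-carbon bond. The forecaster judged that the saddle point would sit midway between reactant and products. On the height of the barrier, the forecaster reasoned that the departure of so stable a small molecule as carbon dioxide should pull the barrier down, and that the new conjugated diene should add to that pull. The forecaster argued that the aldehyde group beside C5 could take up some of the electron density building at C5, mistakenly assuming a conjugation that the saturated carbon between them rules out. On that mistaken premise, it expected the effect to lower the barrier only slightly, because the supposed conjugation with the new diene should still be undeveloped at the saddle point.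

Now the geometry of the two breaking bonds. The carbon-carbon bond of the bridge starts at a C5-C9 distance of 1.53 Å at the reactant end of the path. Next along the path comes a C5-C9 distance of 1.79 Å at the transition state. The forecast of 2.25 Å for C5-C9 was 0.46 Å too long.

The other breaking bond starts at a C3-O1 distance of 1.45 Å at the reactant end of the path, and the calculation then has a C3-O1 distance of 2.20 Å at the transition state. The forecast of 2.05 Å for C3-O1 was 0.15 Å too short, which counts as a hit. The guess that the carbon-oxygen bond would be shorter than the carbon-carbon bond at the saddle point did not hold.

The look of the saddle point comes next. By bond order is meant the Wiberg bond order in the IAO basis, by charge the IAO charge, at B3LYP-D3(BJ)/def2-SVP. The bond order of C5-C9 at the transition state, 0.59, is larger than that of C3-O1, 0.26. For the bonds that end as double bonds, the calculation has a C5-C8 bond order of 1.27 at the transition state, a C2-C3 bond order of 1.43 and an O1-C9 bond order of 1.52. The bond that ends as a single bond stands at a C8-C2 bond order of 1.45.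

Measured against the whole path, C5-C9 has made 37% of its change in bond order, while C3-O1 has made 71% of its change in bond order. Along the path C3-O1 changes before C5-C9, and along the path the bonds change in one stage. The balance between the two breaking bonds comes out as a synchronicity of 0.68 at the transition state. On average the two breaking bonds stand at 54% of their change in bond order at the transition state. The blind forecast that the transition state would be central holds: the saddle point is central.

That leaves the energy. What follows is electronic energy at ωB97M-V/def2-TZVP on geometries from B3LYP-D3(BJ)/def2-SVP in the gas phase, with each barrier counted from the minimum at the reactant end of the path, wherever nothing else is named. The step as a whole comes to a reaction energy of -5.5 kcal/mol in electronic energy between the minima at the two ends of the path at ωB97M-V/def2-TZVP//B3LYP-D3(BJ)/def2-SVP in the gas phase. For the climb itself, on the geometries optimised at B3LYP-D3(BJ)/def2-SVP, the saddle point's and those of the minima on both sides, the barrier in electronic energy above the minimum at the reactant end of the path in the gas phase comes to 31.4 kcal/mol at B3LYP-D3(BJ)/def2-SVP, 40.3 kcal/mol at M06-2X/6-31G(d), 36.8 kcal/mol at PBE0-D3(BJ)/def2-SVP, 38.6 kcal/mol at ωB97X-D/def2-SVP and 38.1 kcal/mol at ωB97M-V/def2-TZVP. The blind forecast of 31.0 kcal/mol for the barrier in electronic energy above the minimum at the reactant end of the path at ωB97M-V/def2-TZVP//B3LYP-D3(BJ)/def2-SVP in the gas phase was 7.1 kcal/mol too low.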